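Student: How high is the barrier when `CC(C)=CN` and `[CH-]=[N+]=C` join, and how does the number depend on the level that is named with it?

Tutor: Start with the drawn structures, `C[C:3](C)=[CH:6]N.[CH-:7]=[N+:4]=[CH2:5]>>C[C:3]1(C)[CH2:5][N:4]=[CH:7][CH:6]1N`. In `C[C:3](C)=[CH:6]N`, C3 carries two methyl groups and is double-bonded to C6, which bears one hydrogen and the amino group. In `[CH-:7]=[N+:4]=[CH2:5]`, a three-atom chain runs from C7 through N4 to C5. C7 holds a formal negative charge and one hydrogen, N4 the formal positive charge, and C5 is a methylene end.

Now read the product, `C[C:3]1(C)[CH2:5][N:4]=[CH:7][CH:6]1N`. C6 is bonded to C7, and C3 is bonded to C5; neither link exists in the starting molecules. C6-C7 forms and C3-C5 forms, and with them a ring closes. As drawn, that ring has five members: C3, C5, N4, C7 and C6. C3-C6 drops to a single bond, and C5-N4 drops to a single bond too, while the product is drawn with a double bond from N4 to C7. The amino group stays on C6, next to C7, and the two methyl groups stay on C3, next to C5.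

What does it cost to reach the saddle point of this step? Before any energy, one convention: unless something else is named, an energy here is an electronic energy at B3LYP-D3(BJ)/def2-SVP in the gas phase, and a barrier is counted from the separated molecules. The saddle point and the minima on both sides were optimised at B3LYP-D3(BJ)/def2-SVP, and for this step the calculation finds a 10.1 kcal/mol barrier in electronic energy above the separated molecules at B3LYP-D3(BJ)/def2-SVP in the gas phase.

What do the other levels give on those same geometries? Each is a single point. Take the level nearest in name at the start: the result is a 17.5 kcal/mol barrier in electronic energy above the separated molecules at B3LYP/def2-SVP//B3LYP-D3(BJ)/def2-SVP in the gas phase. As for the shift, set against B3LYP-D3(BJ)/def2-SVP, B3LYP/def2-SVP//B3LYP-D3(BJ)/def2-SVP raises the barrier, counted from the separated molecules, by 7.4 kcal/mol, both in electronic energy in the gas phase.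

Next come the two levels with the other basis set. One of them yields a 13.8 kcal/mol barrier in electronic energy above the separated molecules at M06-2X/def2-TZVP//B3LYP-D3(BJ)/def2-SVP in the gas phase. Here, set against B3LYP-D3(BJ)/def2-SVP, M06-2X/def2-TZVP//B3LYP-D3(BJ)/def2-SVP raises the barrier, counted from the separated molecules, by 3.7 kcal/mol, both in electronic energy in the gas phase.

The remaining level returns a 13.1 kcal/mol barrier in electronic energy above the separated molecules at ωB97M-V/def2-TZVP//B3LYP-D3(BJ)/def2-SVP in the gas phase. For this one, set against B3LYP-D3(BJ)/def2-SVP, ωB97M-V/def2-TZVP//B3LYP-D3(BJ)/def2-SVP raises the barrier, counted from the separated molecules, by 3.0 kcal/mol, both in electronic energy in the gas phase.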